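`C[N-:1][N+:5]#[C:9]C(F)(F)F.C/[CH:8]=[CH:6]/C>>C[N:1]1[N:5]=[C:9](C(F)(F)F)[C@@H:8](C)[C@@H:6]1C`

`C[N-:1][N+:5]#[C:9]C(F)(F)F.CO/[CH:8]=[CH:6]/C>>CO[C@@H:8]1[C:9](C(F)(F)F)=[N:5][N:1](C)[C@H:6]1C`

Each of the two reactions drawn here, read from left to right, is a 1,3-dipolar cycloaddition of a nitrile imine to an alkene.

The single change between the two structures is the group on C8: a methyl group in the methyl member, a methoxy group in the methoxy member. Both members share the nitrile imine, the chain N1, N5, C9, in which N1 carries a methyl group and a formal negative charge, N5 a formal positive charge, and C9 a trifluoromethyl group. In each alkene, C8 and C6 are joined by a double bond, C6 carries a methyl group, and the substituents on C8 and C6 stand trans across that bond. In both reactions two bonds form, C9-C8 and N1-C6, and none breaks. C8-C6 drops to a single bond, and C9-N5, drawn triple in the nitrile imine, stands as a double bond in the products. The changed group thus sits directly on a reacting atom, the carbon at one end of the new bond C9-C8. Each product is a ring of five atoms, N1, N5, C9, C8 and C6 in that sequence, without formal charges, in which C8 and C6 are stereocentres and every substituent stays on its atom.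

The barriers are given in electronic energy, in the gas phase; no structure is optimised anew for either level: the geometries are those of B3LYP-D3(BJ)/def2-SVP; either member's barrier starts from the separated molecules; at 1.0 kcal/mol or less a gap counts as too close to call. At M06-2X/def2-TZVP, the methyl member has a barrier of 9.0 kcal/mol and the methoxy member one of 10.8 kcal/mol: the two lie 1.8 kcal/mol apart, and the methyl member has the lower barrier. The methyl member's barrier stands at 7.3 kcal/mol and the methoxy member's at 8.8 kcal/mol at ωB97M-V/def2-TZVP, a gap of 1.5 kcal/mol with the methyl member as the lower. From M06-2X/def2-TZVP to ωB97M-V/def2-TZVP the methyl member's barrier moves by -1.7 kcal/mol and the methoxy member's by -2.0 kcal/mol; the gap, the methoxy member's barrier less the methyl member's, goes from +1.8 kcal/mol to +1.5 kcal/mol: a move of 0.3 kcal/mol. For the 113 pairs counted in this class, which 141 reactions make up, a single barrier moves by a median of 1.5 kcal/mol, the gap of a pair by a median of 0.2 kcal/mol, signs left aside; eight of ten gaps stay within 0.3 kcal/mol; the order that is called at M06-2X/def2-TZVP, in 80 pairs, stands at ωB97M-V/def2-TZVP in 79, is turned round in none and is too close to call in 1; the class's count takes in this pair too. If a further pair of this class is in question, the gap at M06-2X/def2-TZVP stands for the gap at ωB97M-V/def2-TZVP, give or take 0.3 kcal/mol in eight cases of ten; the barriers themselves move at least twice as far: 1.5 kcal/mol in the median against 0.2 kcal/mol; how true either level is lies outside these numbers. Worked on this pair: a move of 0.3 kcal/mol, within the allowance of 0.3 kcal/mol; the pair's order holds: the methyl member has the lower barrier at M06-2X/def2-TZVP and at ωB97M-V/def2-TZVP.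

How often such an estimate holds was counted on some computed cases of the class; for further cases it may hold less often.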